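I begin with the drawing: `O=C(C(F)(F)F)[C:9]1=[CH:6][CH:2]=[CH:3][CH2:7][CH2:5]1.N#C/[CH:13]=[CH:8]\C#N>>O=C(C(F)(F)F)[c:9]1[cH:6][cH:2][cH:3][cH:7][cH:5]1.N#C[CH2:13][CH2:8]C#N`. C5 and C7 are neighbouring methylene carbons in a six-membered ring. C5 is bonded to C9, and C9 carries the trifluoroacetyl group. C7 is bonded to C3, and C3 is joined to C2 by a double bond. C13 and C8 are the two alkene carbons of the other molecule. Each of them carries a cyano group.

Now I count what changes. H5 leaves C5 and ends on C8. H7 leaves C7 and ends on C13. So two bonds break, C5-H5 and H7-C7, and two bonds form, H5-C8 and H7-C13. C13-C8 drops to a single bond. C7-C5 gains double-bond character.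

The step drawn here, read from left to right, is a transfer of two hydrogens from a dihydroarene to an alkene, drawn as one step.

I have one saddle point here. Does it carry one barrier or several? How high is it, counted from where, and in which energy? What becomes of the number when the geometries stay put and only the level moves? And where does the path end?

I settle the terms before I quote anything: unless something else is named, an energy here is an electronic energy at ωB97M-V/def2-TZVP on geometries from B3LYP-D3(BJ)/def2-SVP in the gas phase, and a barrier is counted from the separated molecules. For this pair of molecules the calculation finds a 29.9 kcal/mol barrier in electronic energy above the separated molecules at ωB97M-V/def2-TZVP//B3LYP-D3(BJ)/def2-SVP in the gas phase. I take that as my reference.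

Next I hold the structures still. Nothing moves except the method that assigns the energy. With the saddle point and the minima on both sides kept as optimised at B3LYP-D3(BJ)/def2-SVP, the barrier in electronic energy above the separated molecules in the gas phase comes to 19.1 kcal/mol at B3LYP-D3(BJ)/def2-SVP, 32.1 kcal/mol at B3LYP/6-31G(d), 24.0 kcal/mol at B3LYP-D3(BJ)/def2-TZVP, 28.0 kcal/mol at ωB97X-D/def2-TZVP and 29.9 kcal/mol at ωB97M-V/def2-TZVP.

I want each entry read against the level that produced the geometries. I take them in turn, starting with the second entry of that row. Set against B3LYP-D3(BJ)/def2-SVP, B3LYP/6-31G(d)//B3LYP-D3(BJ)/def2-SVP raises the barrier, counted from the separated molecules, by 13.0 kcal/mol, both in electronic energy in the gas phase. The third entry gets the same treatment. Set against B3LYP-D3(BJ)/def2-SVP, B3LYP-D3(BJ)/def2-TZVP//B3LYP-D3(BJ)/def2-SVP raises the barrier, counted from the separated molecules, by 4.9 kcal/mol, both in electronic energy in the gas phase. I do the same for the fourth. Set against B3LYP-D3(BJ)/def2-SVP, ωB97X-D/def2-TZVP//B3LYP-D3(BJ)/def2-SVP raises the barrier, counted from the separated molecules, by 8.9 kcal/mol, both in electronic energy in the gas phase.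

That leaves the other end of the path, where the two products stand: `O=C(c1ccccc1)C(F)(F)F` and `N#CCCC#N`. Both hydrogens have arrived on the former alkene carbons, and the ring has lost its two methylene groups. Two numbers describe this end.

I note a reaction energy in electronic energy between the minima at the two ends of the path at B3LYP-D3(BJ)/def2-SVP in the gas phase that comes to -36.8 kcal/mol.

I also note a reaction energy in electronic energy between the minima at the two ends of the path at ωB97M-V/def2-TZVP//B3LYP-D3(BJ)/def2-SVP in the gas phase that comes to -38.5 kcal/mol.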